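In `CO[C:1]([O:5][CH2:8][C:3](Oc1ccccc1)=[CH2:9])=[S:2]>>CO[C:1](=[O:5])[S:2][CH2:9][C:3](Oc1ccccc1)=[CH2:8]`, S2-C9 forms and O5-C8 breaks. The step drawn here, read from left to right, is a concerted [3,3] rearrangement of an O-allylic thiono compound to the S-allylic thiolo compound. The reactant, `[CH2:9]=[C:3]([CH2:8][O:5][C:1](=[S:2])OC)Oc1ccccc1`, has C1 at its centre. This carbon bears a methoxy group, a double bond to the sulfur S2 and a single bond to the oxygen O5. From O5 the chain runs to the methylene carbon C8, and C8 is bonded to C3. C3 carries a phenoxy group through that group's oxygen and a double bond to the terminal methylene carbon C9. The phenoxy group thus stands on the central carbon of the three-carbon unit C8, C3 and C9, and both ends of that unit are methylene carbons. S2 and C9 are the two ends of the chain S2, C1, O5, C8, C3, C9, and at the saddle point these six reacting atoms form a ring, in the chair shape. In the drawing, S2-C1 drops to a single bond, C1-O5 rises to a double bond, C3-C9 drops to a single bond and C8-C3 rises to a double bond. The product, `[CH2:8]=[C:3]([CH2:9][S:2][C:1](=[O:5])OC)Oc1ccccc1`, has C1 as a carbonyl carbon bonded through S2 to C9, and C8 is now the terminal methylene carbon on C3. On geometries from B3LYP-D3(BJ)/def2-SVP throughout: electronic energies in the gas phase, with barriers from the reactant at its lowest located minimum. +1.1 kcal/mol: by so much this step's barrier moves from B3LYP/def2-SVP, 27.9 kcal/mol, to B3LYP-D3(BJ)/def2-SVP, 29.0 kcal/mol. Its class, 201 steps computed alike, has a median of -2.2 kcal/mol for that change, with eight of ten from -3.5 kcal/mol to -1.0 kcal/mol: this step lies over the upper end of that span. For a next step computed alike expect the barrier at B3LYP-D3(BJ)/def2-SVP within 1.3 kcal/mol of its barrier at B3LYP/def2-SVP plus the class's median: eight of ten or more of the counted steps lay inside. With nothing added this step's barriers at B3LYP/def2-SVP and at B3LYP-D3(BJ)/def2-SVP lie 1.1 kcal/mol apart; adding the median gives 25.7 kcal/mol and leaves 3.3 kcal/mol: outside the allowance; here the barrier at B3LYP/def2-SVP taken as it is lies nearer than the sum. This step belongs to the 201 steps counted.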